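What has to change to get from the left side to the right side of this step: `C[C:1](=O)[O:7]/[CH:8]=[CH:9]\[CH:2]=[N:4]\C1OCCO1>>C[C:1](=O)[N:4](C1OCCO1)/[CH:2]=[CH:9]\[CH:8]=[O:7]`?

N4-C1 has to form and O7-C1 has to break. The step drawn here, read from left to right, is a 1,5-shift of an acyl group from oxygen to nitrogen.

Take the left side. The reactant is an enol ester: C1 is the carbonyl carbon of an acetyl group, and O7 links it to C8, the end of an open chain. From C8 the chain runs through C9 and C2 to N4, with one double bond between C9 and C8 and another between C2 and N4. N4 is an imine nitrogen, and it carries a substituent bound through carbon. That substituent is a dioxolane ring of five atoms, joined through the carbon between its two oxygens.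

Now the right side. The product is an amide at one end of the chain and an aldehyde at the other. The acetyl group stands on N4 through the new bond N4-C1, and O7 is the aldehyde oxygen on C8. C1 begins as the carbonyl carbon of an ester and ends as the carbonyl carbon of an amide. C8-O7 rises to a double bond and C9-C8 drops to a single bond. C2-C9 rises to a double bond and N4-C2 drops to a single bond. Neither molecule carries a formal charge as drawn.

A single level serves throughout, B3LYP-D3(BJ)/def2-SVP in the gas phase, for geometries and harmonic frequencies too; throughout this class one molecule becomes another; the two reaction energies told here are taken between the reactant and the product, each at its lowest located minimum, as the product side's energy less the reactant side's; each species counts as an ideal gas at 1 atm, 298.15 K. This step's reaction energy: -5.3 kcal/mol in electronic energy, -3.2 kcal/mol in free energy; the correction is +2.1 kcal/mol. The number of molecules stays the same, so translation and nearly all rotation carry over: the entropy term alone comes to +1.8 kcal/mol; beside the entropy term stands +0.3 kcal/mol of zero-point energy and thermal enthalpy. Class aside, over 14,077 computed steps in which one molecule becomes another, none larger than 26 non-hydrogen atoms, the middle one of the corrections is 0.0 kcal/mol; four in five stay between -1.7 kcal/mol and +2.8 kcal/mol; without a class to go by, the estimate is the electronic reaction energy itself, give or take 2.8 kcal/mol. Set apart as this class, 156 counted steps show a median correction of +1.4 kcal/mol, with +0.5 kcal/mol to +2.4 kcal/mol for four in five; the step told here stands inside that range. With the class known, add 1.4 kcal/mol to a further step's electronic reaction energy to get the one in free energy, with a margin of 1.0 kcal/mol, that range's farthest reach from its median; what the margin covers is the correction's spread, not the error of a reaction energy. Worked on this step, the rule by the count of molecules keeps -5.3 kcal/mol; computed: -3.2 kcal/mol; 2.1 kcal/mol apart, inside the count's margin of 2.8 kcal/mol. The class's rule, worked likewise: -5.3 kcal/mol plus 1.4 kcal/mol gives -3.9 kcal/mol, 0.7 kcal/mol from the computed -3.2 kcal/mol, inside the class's margin of 1.0 kcal/mol; of the two the class's rule lands nearer.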